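`CC(=O)/[CH:1]=[N+:9](/C)[O-:6].COC[C:5](C)=[CH2:7]`

Notes to self, starting from the drawing. C1 carries the acetyl group and one hydrogen and is double-bonded to N9. N9 carries a methyl group and O6, with a positive formal charge on N9 and a negative one on O6. On the other partner, C7 is a bare methylene end, and C5 holds a methyl group and a methoxymethyl group. The reaction as drawn: `CC(=O)/[CH:1]=[N+:9](/C)[O-:6].COC[C:5](C)=[CH2:7]>>COC[C@@:5]1(C)[O:6][N:9](C)[C@@H:1](C(C)=O)[CH2:7]1`.

As drawn, from left to right, this step is a 1,3-dipolar cycloaddition of a nitrone to an alkene.

Two bonds form, C1-C7 and O6-C5, and the product ring holds five atoms. C1-N9 drops to a single bond. C7-C5 drops to a single bond.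

For the barrier, the forecaster reasoned that the acetyl group would lower the lowest unoccupied orbital of the nitrone and help somewhat. It expected the disubstituted alkene to make the transition state costlier. For the reaction energy, the forecaster reasoned that turning one pi bond of the alkene and one of the nitrone into two new single bonds would release energy. It expected the lost conjugation of the acetyl group, the new ring and the quaternary centre at C5 to give part of that back.

Now the numbers. What follows is electronic energy at ωB97M-V/def2-TZVP on geometries from B3LYP-D3(BJ)/def2-SVP in the gas phase, with each barrier counted from the separated molecules, wherever nothing else is named. The calculation finds a barrier of 13.2 kcal/mol at ωB97M-V/def2-TZVP//B3LYP-D3(BJ)/def2-SVP in the gas phase, in electronic energy, above the separated molecules. As to the height of this climb, the blind forecast of 14.0 kcal/mol for the barrier in electronic energy above the separated molecules at ωB97M-V/def2-TZVP//B3LYP-D3(BJ)/def2-SVP in the gas phase came out 0.8 kcal/mol too high, which counts as a hit.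

Next, the kind of energy. With zero-point energy included, the saddle point comes to a barrier of 14.3 kcal/mol at ωB97M-V/def2-TZVP//B3LYP-D3(BJ)/def2-SVP in the gas phase, in electronic energy with zero-point energy, above the separated molecules. The enthalpy of activation is the enthalpy of the transition state minus that of the separated reactants. Here that quantity appears as a barrier of 13.8 kcal/mol at ωB97M-V/def2-TZVP//B3LYP-D3(BJ)/def2-SVP in the gas phase, in enthalpy, above the separated molecules. Free energy brings a barrier of 27.5 kcal/mol at ωB97M-V/def2-TZVP//B3LYP-D3(BJ)/def2-SVP in the gas phase, in free energy (harmonic, 1 atm), above the separated molecules. The Grimme treatment of low modes brings a barrier of 28.1 kcal/mol at ωB97M-V/def2-TZVP//B3LYP-D3(BJ)/def2-SVP in the gas phase, in free energy (low modes after Grimme, 1 atm), above the separated molecules. Changing the standard state gives a barrier of 25.6 kcal/mol at ωB97M-V/def2-TZVP//B3LYP-D3(BJ)/def2-SVP in the gas phase, in free energy (harmonic, 1 M), above the separated molecules.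

Then the level of theory, on unchanged geometries. One set of structures, the saddle point and the minima on both sides as optimised at B3LYP-D3(BJ)/def2-SVP, gives a barrier in electronic energy above the separated molecules in the gas phase of 8.8 kcal/mol at B3LYP-D3(BJ)/def2-SVP, 10.0 kcal/mol at M06-2X/6-31G(d), 12.3 kcal/mol at PBE0-D3(BJ)/def2-TZVP, 13.2 kcal/mol at ωB97X-D/6-311+G(d,p) and 13.2 kcal/mol at ωB97M-V/def2-TZVP.

The barrier, counted from the separated molecules, rises by 1.8 kcal/mol on the way from the gas phase into the SMD (solvation model based on density) continuum model of toluene, at B3LYP-D3(BJ)/def2-SVP, in electronic energy, and the barrier, counted from the separated molecules, rises by 2.1 kcal/mol on the way from the gas phase into the SMD (solvation model based on density) continuum model of acetonitrile, at B3LYP-D3(BJ)/def2-SVP, in electronic energy.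

Now where the step leads. The step ends with a reaction energy of -28.8 kcal/mol at ωB97M-V/def2-TZVP//B3LYP-D3(BJ)/def2-SVP in the gas phase, in electronic energy, between the minima at the two ends of the path. The step also has a reaction energy of -36.4 kcal/mol at ωB97M-V/def2-TZVP//B3LYP-D3(BJ)/def2-SVP in the gas phase, in electronic energy, between the separate, relaxed molecules of the two sides. The blind forecast of -30.0 kcal/mol for the reaction energy in electronic energy between the separate, relaxed molecules of the two sides at ωB97M-V/def2-TZVP//B3LYP-D3(BJ)/def2-SVP in the gas phase came out 6.4 kcal/mol too high.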